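What does the transition state of the step `CC(=O)[N-:9]/[N+:5](C)=[N:8]/C(F)F.CO[C:6]#[CH:1]>>CO[C:6]1=[CH:1][N:8](C(F)F)[N:5](C)[N:9]1C(C)=O` look like, and how high is its barrier?

The forecaster thought of the substituents at once: the methoxy group on C6 should push electron density onto the terminal carbon C1, which should make C1 the nucleophilic end. The difluoromethyl group should withdraw from N8 and make that terminus the electrophilic one. The acetyl group should spread the negative charge of N9 and leave that nitrogen a softer and less eager partner. The forecaster reasoned that the main interaction should be C1 reaching toward N8. It reasoned that N8-C1 should therefore be the shorter contact at the transition state and that N9-C6 should be clearly longer.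

The step drawn here, read from left to right, is a 1,3-dipolar cycloaddition of an azimine to an alkyne. Partner A is `CC(=O)[N-:9]/[N+:5](C)=[N:8]/C(F)F`, which bears N5, N8 and N9, and partner B is `[CH:1]#[C:6]OC`, which bears C1 and C6. In the drawing, N9 carries the acetyl group, N5 carries the methyl group and N8 carries the difluoromethyl group, while C6 carries the methoxy group and C1 carries the hydrogen. The two partners meet at N8 and C1 on one side and at N9 and C6 on the other. Two bonds form, N8-C1 and N9-C6, and the product holds a ring of five atoms: N8, N5, N9, C6 and C1. N5 stays in the middle of the nitrogen chain, between N8 and N9, and keeps its methyl group. C1-C6 is drawn triple on the left and double on the right, and N8-N5 drops to a single bond.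

The forecaster reasoned that partner A should be a reactive dipole and that partner B should suit its electron-poor terminus. With a strongly downhill ring closure as well, the forecaster expected an easy climb out of the complex of the two partners. It expected an early transition state because the reaction should be strongly exothermic and the long second bond should show little progress.

Geometry is the first part of the answer. The optimised saddle point has N8-C1 at 2.14 Å at the transition state. The forecast of 2.15 Å for N8-C1 is 0.01 Å longer than the calculated value and counts as a hit. The other new bond comes in with N9-C6 at 2.35 Å. The forecast of 2.45 Å for N9-C6 is 0.10 Å longer than the calculated value and counts as a hit. Set side by side, N9-C6 at the transition state, 2.35 Å, is longer than N8-C1, 2.14 Å. The path ends with N8-C1 at 1.44 Å at the product end of the path and N9-C6 at 1.44 Å.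

The next part of the answer is how much bonding stands at these distances. Here by bond order is meant the Wiberg bond order in the IAO basis, by charge the IAO charge, at B3LYP-D3(BJ)/def2-SVP. The two new bonds have an N8-C1 bond order of 0.32 at the transition state and an N9-C6 bond order of 0.22. In the same structure the bonds already drawn on the left have an N8-N5 bond order of 1.30, an N9-N5 bond order of 1.29 and a C1-C6 bond order of 2.36. In terms of progress, N8-C1 has covered 32% of the way to its product bond order, and N9-C6 has covered 23% of the way to its product bond order. On average the two forming bonds stand at 27% of their change in bond order. The pair of bonds shows a synchronicity of 0.83 at the transition state. Along the path the bonds change in one stage. The position of the saddle point along the path comes next: the blind forecast that the transition state would be early holds: the transition state is early.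

The last part of the answer is the energy. Unless something else is named, an energy here is an electronic energy at ωB97M-V/def2-TZVP on geometries from B3LYP-D3(BJ)/def2-SVP in the gas phase, and a barrier is counted from the complex of the two partners. Two costs come with the reshaping of the partners: the electronic distortion energy of partner A at B3LYP-D3(BJ)/def2-SVP in the gas phase, 11.8 kcal/mol, and that of partner B, 12.1 kcal/mol, are about the same. With their contact included, the 11.8 kcal/mol of electronic energy to distort partner A, the 12.1 kcal/mol of electronic energy to distort partner B and the electronic interaction energy of -17.6 kcal/mol between them add up to the barrier of 6.3 kcal/mol in electronic energy above the separated molecules at B3LYP-D3(BJ)/def2-SVP in the gas phase. The whole path has a reaction energy in electronic energy between the minima at the two ends of the path at ωB97M-V/def2-TZVP//B3LYP-D3(BJ)/def2-SVP in the gas phase that comes to -65.9 kcal/mol. The barrier in question is a 20.4 kcal/mol barrier in electronic energy above the complex of the two partners at ωB97M-V/def2-TZVP//B3LYP-D3(BJ)/def2-SVP in the gas phase. The blind forecast of 13.0 kcal/mol for the barrier in electronic energy above the complex of the two partners at ωB97M-V/def2-TZVP//B3LYP-D3(BJ)/def2-SVP in the gas phase lies 7.4 kcal/mol under the calculated value.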